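Let us take this one slowly, and begin with what the forecaster could see. It had the drawn structures, the list of bonds that change, the level and the medium. It had no number from any calculation. You are in the same position for the next few minutes.

Here is the reaction as drawn: `CO/C=[C:8](/N)[CH2:3][NH2:1]>>[NH2+:1]=[CH-:3].CO/C=[CH:8]/N`. Look at the reactant `CO/C=[C:8](/N)[CH2:3][NH2:1]`. C8 is one carbon of a double bond; it carries an amino group and the aminomethyl carbon C3. C3 in turn carries the nitrogen N1 and the hydrogen H3. What has to happen? C3-C8 breaks. C3-H3 breaks. C8-H3 forms. The hydrogen ends up on the very carbon that its old partner is leaving. You get two fragments: `CO/C=[CH:8]/N`, which keeps the methoxy and amino groups, and the small species `[CH-:3]=[NH2+:1]`, drawn with a formal negative charge on C3 and a formal positive charge on N1. How many atoms take part in the reacting ring? Three: C3, C8 and H3.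

Now the forecast. The forecaster reasoned that the small charged fragment should be costly to make. It reasoned that the barrier should then stand only a short way above the separated products, and that the transition state would therefore be late. The forecaster thought that the substituents would give scant help. It reasoned that C3-C8 should behave as an ordinary single bond with nothing to weaken it, and that cutting it while pushing a hydrogen across a three-membered arrangement should cost about as much as pulling such a bond apart outright. On geometry, the forecaster pictured a pair of fragments close to separation. It expected C3-C8 to be stretched a good way, and it expected H3 to have moved well off C3 and to be bridging toward C8.

Turn to the calculation, geometry before energy. Where does the carbon-carbon bond start? The calculation gives C3-C8 measuring 1.51 Å at the reactant end of the path. At the saddle point it gives C3-C8 measuring 2.34 Å at the transition state. On this distance, the forecast of 2.20 Å for C3-C8 is 0.14 Å shorter than the calculated value and counts as a hit.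

And the hydrogen? You start from C3-H3 measuring 1.10 Å at the reactant end of the path. The saddle point of the calculation has C3-H3 measuring 1.21 Å at the transition state. On this distance, the forecast of 1.50 Å for C3-H3 is 0.29 Å longer than the calculated value. The other side of the triangle belongs here too: C8-H3 at the transition state, 1.50 Å, is longer than C3-H3, 1.21 Å.

Lengths are one way of looking; bond orders are another. A word on terms: by bond order is meant the Wiberg bond order in the IAO basis, by charge the IAO charge, at B3LYP-D3(BJ)/def2-SVP. According to the calculation, C3-C8 has covered 57% of the way to its product bond order at the transition state. For the two bonds to the hydrogen, C3-H3 has covered 33% of the way to its product bond order, and C8-H3 has covered 32% of the way to its product bond order. The bond from C3 to its nitrogen is worth a glance as well, and the calculation gives it a C3-N1 bond order of 1.44. Averaged by the calculation, on average the three forming and breaking bonds stand at 41% of their change in bond order. On the position of the saddle point along the path, the blind forecast that the transition state would be late does not hold: this is a central transition state.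

That leaves the height of the climb. You need a convention here: what follows is electronic energy at ωB97M-V/def2-TZVP on geometries from B3LYP-D3(BJ)/def2-SVP in the gas phase wherever nothing else is named, with each barrier counted from the minimum at the reactant end of the path. How does the end of the path compare with its beginning? The calculation gives a 51.8 kcal/mol reaction energy in electronic energy between the minima at the two ends of the path at ωB97M-V/def2-TZVP//B3LYP-D3(BJ)/def2-SVP in the gas phase. For the climb itself, one functional in the calculation gives an 85.4 kcal/mol barrier in electronic energy above the minimum at the reactant end of the path at M06-2X/def2-TZVP//B3LYP-D3(BJ)/def2-SVP in the gas phase. The reference calculation gives an 84.7 kcal/mol barrier in electronic energy above the minimum at the reactant end of the path at ωB97M-V/def2-TZVP//B3LYP-D3(BJ)/def2-SVP in the gas phase. On this height, the blind forecast of 78.0 kcal/mol for the barrier in electronic energy above the minimum at the reactant end of the path at ωB97M-V/def2-TZVP//B3LYP-D3(BJ)/def2-SVP in the gas phase lies 6.7 kcal/mol under the calculated value. At this level, and counted from the minimum at the product end of the path, the saddle point stands higher above the products than the short way the forecaster expected.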